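Notes for later on one step. The forecaster saw the structures, the bonds that change, the level, the medium and what was asked. It saw no number of the calculation.

The reaction as drawn: `CC(C)(C)[C:8]#[N+:3][N-:1]C.FC(F)(F)[C:9]#[CH:6]>>CC(C)(C)[c:8]1[n:3][n:1](C)[cH:6][c:9]1C(F)(F)F`. The step drawn here, read from left to right, is a 1,3-dipolar cycloaddition of a nitrile imine to an alkyne. Partner A is `C[N-:1][N+:3]#[C:8]C(C)(C)C`, which bears N1, N3 and C8, and partner B is `[CH:6]#[C:9]C(F)(F)F`, which bears C6 and C9.

Reading the drawing before anything else: in partner A, N1 carries a methyl group and a formal negative charge. N3 stands between N1 and C8, with a formal positive charge and a triple bond to C8, and C8 carries a tert-butyl group. In partner B, C6 and C9 are the two ends of the triple bond. C9 carries the trifluoromethyl group and C6 carries a hydrogen. Two bonds form, C8-C9 and N1-C6. The tert-butyl group and the trifluoromethyl group end up on neighbouring ring carbons. The product `Cn1cc(C(F)(F)F)c(C(C)(C)C)n1` has a five-membered ring.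

What could be said from this alone? The forecaster reasoned that the trifluoromethyl group would pull the barrier down through a strong electronic bias. It reasoned that the tert-butyl and trifluoromethyl groups would push the barrier back up by meeting at the same new bond. The forecaster concluded that the barrier above the complex of the two partners would be a compromise between those two effects.

For the lengths, the forecaster reasoned that the largest donor coefficient should sit on N1 and the largest acceptor coefficient on C6. It expected that pairing to pull N1-C6 in. The two groups at C8-C9 were expected to hold that bond out, so N1-C6 should be the shorter forming bond at the transition state. Both forming bonds should still be long at the saddle point, and both partners should stay close to their starting geometries. The forecaster concluded that the transition state would be early.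

Now the calculation. Along the path the bonds change in one stage. How high is the climb? Unless something else is named, an energy here is an electronic energy at ωB97M-V/def2-TZVP on geometries from B3LYP-D3(BJ)/def2-SVP in the gas phase and a barrier is counted from the complex of the two partners. On the geometries optimised at B3LYP-D3(BJ)/def2-SVP, the saddle point's and those of the minima on both sides, the barrier in electronic energy above the complex of the two partners in the gas phase comes to 4.8 kcal/mol at B3LYP-D3(BJ)/def2-SVP, 5.7 kcal/mol at M06-2X/6-31G(d), 7.2 kcal/mol at M06-2X/def2-TZVP, 3.9 kcal/mol at PBE0-D3(BJ)/def2-SVP and 6.2 kcal/mol at ωB97M-V/def2-TZVP. The blind forecast of 9.0 kcal/mol for the barrier in electronic energy above the complex of the two partners at ωB97M-V/def2-TZVP//B3LYP-D3(BJ)/def2-SVP in the gas phase lies 2.8 kcal/mol over the calculated value. The whole step carries a -115.0 kcal/mol reaction energy at ωB97M-V/def2-TZVP//B3LYP-D3(BJ)/def2-SVP in the gas phase, in electronic energy, between the minima at the two ends of the path.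

The saddle point itself has a single imaginary frequency of 263i cm-1. Its optimised structure has C8-C9 at 2.50 Å at the transition state. The forecast of 2.42 Å for C8-C9 is 0.08 Å shorter than the calculated value and counts as a hit. The finished ring has C8-C9 at 1.43 Å at the product end of the path. Turning to the nitrogen-carbon contact, the saddle point has N1-C6 at 2.30 Å at the transition state. The forecast of 2.20 Å for N1-C6 is 0.10 Å shorter than the calculated value and counts as a hit. In the finished ring, that contact has N1-C6 at 1.35 Å at the product end of the path. On the motion across the saddle point, of the stretching of the two forming bonds in the imaginary mode, N1-C6 makes up 58%.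

What does reaching this point cost each partner? The electronic distortion energy of partner A at B3LYP-D3(BJ)/def2-SVP in the gas phase, 6.7 kcal/mol, and that of partner B, 6.8 kcal/mol, are about the same. Against that cost stands an electronic interaction energy of -17.0 kcal/mol between the two distorted partners at the transition state at B3LYP-D3(BJ)/def2-SVP in the gas phase.

The orbitals come next. Partner A has the HOMO of partner A at -5.7 eV at B3LYP-D3(BJ)/def2-SVP and the LUMO of partner A at -0.3 eV at B3LYP-D3(BJ)/def2-SVP. Partner B has the HOMO of partner B at -8.9 eV at B3LYP-D3(BJ)/def2-SVP and the LUMO of partner B at -0.3 eV at B3LYP-D3(BJ)/def2-SVP. The gap from the HOMO of partner A to the LUMO of partner B at B3LYP-D3(BJ)/def2-SVP, 5.4 eV, is smaller than the gap from the HOMO of partner B to the LUMO of partner A at B3LYP-D3(BJ)/def2-SVP, 8.5 eV.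

Does charge move between the partners? By bond order is meant the Wiberg bond order in the IAO basis, by charge the IAO charge, at B3LYP-D3(BJ)/def2-SVP. Partner A has given up 0.14 e of charge at the transition state, and partner B has taken up 0.14 e of charge at the transition state. On the nitrogen side of the new ring, the path has -0.30 e on N1 at the reactant end of the path and -0.21 e on N1 at the transition state. On the carbon end of partner A, it has -0.05 e on C8 at the reactant end of the path and 0.01 e on C8 at the transition state.

Last question: how far have the bonds come? Inside the partners, the saddle point has a C8-N3 bond order of 2.14 and a C9-C6 bond order of 2.63. The forming bonds stand at a C8-C9 bond order of 0.17 and an N1-C6 bond order of 0.22. C8-C9 has made 13% of its change in bond order, and N1-C6 has made 15% of its change in bond order. At the transition state, N1-C6 and C8-C9 are about equally far along, with a synchronicity of 0.91 at the transition state. The two forming bonds have made 14% of their change in bond order on average at the transition state. The blind forecast that the transition state would be early holds: the saddle point is early.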